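`C[C:5]#[N+:6][S-:8].CO[C:3]1=[CH:7]CCCC1=O>>CO[C@:3]12C(=O)CCC[C@H:7]1[S:8][N:6]=[C:5]2C`

`FC(F)[C:5]#[N+:6][S-:8].CO[C:3]1=[CH:7]CCCC1=O>>CO[C@@:3]12C(=O)CCC[C@@H:7]1[S:8][N:6]=[C:5]2C(F)F`

As drawn, from left to right, either reaction is a 1,3-dipolar cycloaddition of a nitrile sulfide to an alkene.

One group changes between the two drawings: the methyl member has a methyl group on C5, and the difluoromethyl member has a difluoromethyl group on that same carbon. The changed group sits directly on a reacting atom, C5.

Apart from that group, the nitrile sulfide is the same in both members: a straight run of three atoms, C5, N6 and S8, with a triple bond drawn between C5 and N6, a formal positive charge on N6 and a formal negative charge on S8. The alkene partner is also the same in both. It is a six-membered ring ketone with a double bond between C3 and C7. C3 carries a methoxy group and is bonded to the ketone carbon, while C7 carries one hydrogen.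

In both reactions, C5-C3 forms and S8-C7 forms. C3-C7 drops to a single bond, and C5-N6 drops to a double bond. Nothing leaves, so each product holds every atom of its two starting molecules.

Each product has a new five-membered ring made of C3, C5, N6, S8 and C7, fused to the six-membered ring through C3 and C7. Sulfur and nitrogen remain bonded to each other in that ring. The methoxy group remains on C3, and the varied group remains on C5.

The numbers compared are electronic energies in the gas phase; at 1.0 kcal/mol or less a gap counts as too close to call; both members' barriers are counted from the separated molecules; both levels are asked on one set of geometries, optimised at B3LYP-D3(BJ)/def2-SVP.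

At B3LYP/def2-SVP the barrier is 16.7 kcal/mol for the methyl member and 14.2 kcal/mol for the difluoromethyl member; the difluoromethyl member's is the lower by 2.5 kcal/mol.

At B3LYP-D3(BJ)/def2-SVP, the methyl member has a barrier of 4.9 kcal/mol and the difluoromethyl member one of 2.2 kcal/mol; the gap is 2.7 kcal/mol, and the lower barrier is the difluoromethyl member's.

Going from B3LYP/def2-SVP to B3LYP-D3(BJ)/def2-SVP, the barrier of the methyl member moves by -11.8 kcal/mol, that of the difluoromethyl member by -12.0 kcal/mol; taken as the difluoromethyl member's barrier less the methyl member's, the gap is -2.5 kcal/mol at B3LYP/def2-SVP and -2.7 kcal/mol at B3LYP-D3(BJ)/def2-SVP, a move of 0.2 kcal/mol.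

For the 522 pairs counted in this class, which 364 reactions make up, by size, the median move is 9.3 kcal/mol for a barrier and 0.6 kcal/mol for a gap, and eight gaps of ten move by 1.8 kcal/mol or less; the order that is called at B3LYP/def2-SVP, in 317 pairs, stands at B3LYP-D3(BJ)/def2-SVP in 227, is turned round in 8 and is too close to call in 82; this pair is among those counted.

With a further pair of the class in view, take the gap at B3LYP/def2-SVP as the estimate of the gap at B3LYP-D3(BJ)/def2-SVP, usually to within 1.8 kcal/mol; a single barrier is another matter: its median move, 9.3 kcal/mol, is at least twice the gap's, 0.6 kcal/mol; the 1.8 kcal/mol comes from the spread of the gaps' moves and holds nothing of the error of either level.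

The gap of this pair moves by 0.2 kcal/mol, which lies within the 1.8 kcal/mol of eight in ten; the difluoromethyl member has the lower barrier at B3LYP/def2-SVP and at B3LYP-D3(BJ)/def2-SVP alike: the order holds.

How often such an estimate holds was counted on some computed cases of the class; for further cases it may hold less often.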